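As drawn in `c1cc(C(=O)Nc2cc(c(cc2)F)[C@]2(N=C(n3[c:4](C2)[cH:8]cc3)N)C)ncc1C#N.[CH3:2]>>[C:4]12C[C@](N=C(N2C=C[C@@H:8]1[CH3:2])N)(c1c(ccc(c1)NC(=O)c1ncc(C#N)cc1)F)C`, C8 of the substrate carries one hydrogen and is bonded to C4 and to another ring carbon with one hydrogen. C4 has no hydrogen: it bears the ring methylene group and is bonded to the ring nitrogen. That nitrogen in turn holds the carbon bearing the amino group, and the methylene group links C4 to the carbon with the methyl group and the fluorinated aryl ring. The methyl radical is C2 with its three hydrogens. In kind, the step is an addition of a small carbon radical to a carbon of a five-membered aromatic ring. Between the two sides one bond forms, C8-C2. C4-C8 turns into a single bond; in the product C8 bears a hydrogen and the new methyl group, and C4 is drawn as the radical carbon. How long is the forming bond at the saddle point, and what length does C4-C8 have there? The substrate ring has C4-C8 of length 1.36 Å at the path's reactant end. The two bonds show a C8-C2 length of 2.13 Å in the transition structure and a C4-C8 distance of 1.39 Å at the saddle. The opposite side of this step has C8-C2 measuring 1.53 Å at the path's end and a C4-C8 distance of 1.50 Å at the product end of the path. How large is the barrier, and where does the step end? For the energies, the scale is gas-phase free energy (298 K, 1 atm, low modes after Grimme), from the separate molecules. OrbMol v2 (a neural network potential) produced both energies and geometries. For the addition at C8, the calculation returns a barrier that comes to 22.3 kcal/mol. The step as a whole has a reaction energy of -0.8 kcal/mol between the separate, relaxed molecules of both sides. The path was followed from one starting conformer. The potential imitates ωB97M-V in def2-TZVPD. To match DFT on steps of this kind, the energy of the separated reactants was raised by four tenths of a kcal/mol.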